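I start with the drawings. `N[C:10](=O)[CH2:3][N:12]=[C:4]=O>>N[C:10](=O)[N:12]1[C:4](=O)[CH2:3]1` is the first reaction. `[H]/N=C(/NC[CH3:9])[C:11]#[N:2]>>[H]/N=C1/NC[CH2:9]/[C:11]1=[N:2]\[H]` is the second reaction.

I take the first reaction now and read its left side atom by atom. It is a short open chain. One end is an amide group: C10 is the carbonyl carbon, with its oxygen and an amino group on it. C10 is bonded to the methylene carbon C3. C3 is bonded to N12. N12 belongs to an isocyanate group, with a double bond to C4, and C4 has a double bond to its oxygen. There is no ring anywhere on this side. The hydrogens sit in two places: on the amino nitrogen and on C3.

Now the right side. A ring of three atoms has appeared, made of N12, C3 and C4. C4 still holds its oxygen, now as a carbonyl group inside the ring. N12 carries the C10 carbonyl group with its amino group. C3 is still a methylene carbon.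

I write down the changes one at a time. C3-C10 breaks. C10-N12 forms. C3-C4 forms. N12-C4 drops to a single bond. I count two bonds that form and one that breaks, plus one bond that changes its order. C10 has swapped its partner: C3 on the left side, N12 on the right side. C3 has swapped too: it gave up C10 and took C4. At the transition state the reacting atoms form a ring of four atoms: C3, C4, N12 and C10. I commit to this reading of the bonds.

All barriers here stand at ωB97M-V/def2-TZVP on geometries from B3LYP-D3(BJ)/def2-SVP in the gas phase; each barrier is counted from the minimum at the reactant end of the path. A frequency calculation at B3LYP-D3(BJ)/def2-SVP gives the zero-point and thermal terms; the temperature is 298.15 K. For the first reaction, in kcal/mol: 92.1 in electronic energy, 89.6 with zero-point energy, 89.2 as an enthalpy, 91.2 as a free energy (harmonic, 1 atm), 90.6 as a free energy (low modes after Grimme, 1 M).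

Now the second reaction, with the same reading from left to right. Its left side has a central carbon with three neighbours. One is an imine nitrogen with a hydrogen on it. One is an amine nitrogen with a hydrogen and an ethyl group on it. One is the cyano carbon C11, with a triple bond to N2. The ethyl group ends in the methyl carbon C9, and H9 is one of the hydrogens on C9. The other hydrogens sit on the two nitrogens, on the methylene carbon of the ethyl group and on C9 itself. Again there is no ring on this side.

The right side holds a ring of five atoms: the central carbon, the amine nitrogen, the methylene carbon, C9 and C11. C9 is now a ring methylene carbon. N2 stands outside the ring as an imine nitrogen on C11, with H9 on it. The old imine group on the central carbon is still there, on the neighbouring ring atom.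

Again I write down the changes one at a time. C9-C11 forms. C9-H9 breaks. N2-H9 forms. C11-N2 drops from a triple bond to a double bond. I count two bonds that form and one that breaks, plus one bond that changes its order. H9 has swapped its partner: C9 on the left side, N2 on the right side. At the transition state the reacting atoms form a ring of four atoms: C9, C11, N2 and H9.

For the second reaction, in kcal/mol: 91.6 in electronic energy, 87.9 with zero-point energy, 87.3 as an enthalpy, 89.2 as a free energy (harmonic, 1 atm), 88.7 as a free energy (low modes after Grimme, 1 M).

Moving the standard state from 1 atm to 1 M leaves both free-energy barriers as they are: in each reaction one species goes in and one saddle point comes out. Apart from the standard state, the last step moves the first reaction's barrier by about -0.6 and the second's by about -0.4 kcal/mol: the low modes' treatment after Grimme.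

I go back to the drawings and hold them next to each other. Each reaction builds a ring that its left side lacks. Each takes a multiple bond between carbon and nitrogen one order down. The rings are of different size, three atoms in the first reaction and five in the second. Oxygen stands on both sides of the first reaction and on neither side of the second. In the first reaction a carbonyl carbon changes its partner. In the second reaction a hydrogen does. Next I put the changing bonds of both drawings in one view: one or more of the bonds that form or break in the second reaction end at a hydrogen atom, in the first reaction none does; both start from one molecule and end as one; the two are paired because their electronic barriers lie within 5.0 kcal/mol, their heavy atoms within three, they share no molecule and are not of one class.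

In electronic energy the two barriers lie within 1.0 kcal/mol of each other; in free energy (low modes after Grimme, 1 M) the first reaction's is the higher by 1.9 kcal/mol. Step by step, the first reaction's barrier less the second's changes by +1.2 with zero-point energy, by +0.2 on the way to enthalpy, by +0.1 on the way to free energy and by -0.1 kcal/mol in the last step: together +1.4 kcal/mol, from +0.5 kcal/mol in electronic energy to +1.9 kcal/mol in free energy (low modes after Grimme, 1 M); a plus raises the first reaction's barrier against the second's. Of the four steps zero-point energy moves the gap most; among pairs of this kind (a hydrogen at the changing bonds in one reaction alone; both from one molecule to one) chosen as this one is, computed alike, in which one step leads at all, it is that step in 74 of every 100. With zero-point energy the second reaction's barrier changes by -3.7 and the first reaction's by -2.5 kcal/mol: the lower step is the second reaction's.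

C9-H9 sits on the terminal carbon of the ethyl group in the second reaction. Counted off the drawings, the first reaction has four bonds to hydrogen at its start and the second seven. The first reaction has four modes above 2,500 cm-1 in the reactant and four at the saddle point; the second has seven and six; in both the first count equals the number of bonds to hydrogen atoms; C9-H9, the one bond to hydrogen that breaks in the second reaction, stands beside one such mode that is missing at its saddle point; the first reaction has no bond to hydrogen that breaks and keeps every such mode. The modes above 2,500 cm-1 move the first reaction's barrier by +0.3 and the second's by -4.6 kcal/mol: the second reaction's part is the lower; all other modes together move the first's by -2.8 and the second's by +0.9 kcal/mol. As in 79 of 100 pairs of this kind, the reaction with a hydrogen among the atoms whose bonds form or break has the lower zero-point step; this share is counted over all pairs of the kind, and asks only which zero-point step is the lower. Stretches of bonds to hydrogen make up the modes above 2,500 cm-1; the second reaction's saddle point has one such stretch fewer than the reactant, that of the bond to hydrogen that breaks, and that stretch's zero-point energy comes off the barrier; all other modes together close again 3.7 kcal/mol of the gap of 4.9 kcal/mol that the modes above 2,500 cm-1 put between the two zero-point steps.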